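Two bonds have to be made in `C1[CH:2]=[CH:1][CH:6]=[CH:7]1.O=C(C(F)(F)F)[C:5]#[C:4]c1ccccc1>>O=C(C(F)(F)F)[C:5]1=[C:4](c2ccccc2)[C@H:7]2C[C@@H:2]1[CH:1]=[CH:6]2`: C2-C5 and C7-C4. No connection between atoms is lost, yet the bonding within each molecule changes. C2-C1 drops to a single bond, C6-C7 drops to a single bond, and C1-C6 rises to a double bond. C5-C4 is a triple bond in `O=C([C:5]#[C:4]c1ccccc1)C(F)(F)F` and a double bond in `O=C([C:5]1=[C:4](c2ccccc2)[C@@H:7]2[CH:6]=[CH:1][C@H:2]1C2)C(F)(F)F`. C5 carries the trifluoromethyl ketone group and C4 the phenyl group, while the methylene carbon of the five-membered ring stays bonded to C2 and C7 and becomes a one-carbon bridge. At the saddle point, the reacting atoms form a ring of six atoms.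

As drawn, from left to right, this step is a Diels-Alder reaction with an alkyne as the dienophile. Turning an acyl group about its bond to the alkyne carbon can give more than one saddle point, and only one of them is given here, so its barrier is not shown to be the lowest; a check of eight reactions of amide, aldehyde, trifluoromethyl ketone and diester alkynes (b3lyp-d3bj with def2-svp, up to five starts each) found two to four, the two lowest about the same in height on six, close on two.

The saddle point and the minima on both sides were optimised at B3LYP-D3(BJ)/def2-SVP, and each further level is a single point on those geometries. How high does the barrier stand at the level of the geometry? What do PBE0-D3(BJ)/def2-TZVP and ωB97X-D/def2-TZVP give for the same saddle point? And what reaction energy does each level give?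

The setting, unless another is named: electronic energy, B3LYP-D3(BJ)/def2-SVP, the gas phase, with a barrier measured from the separated molecules. The calculation arrives at a barrier that comes to 8.6 kcal/mol above the separated molecules, in electronic energy at B3LYP-D3(BJ)/def2-SVP in the gas phase for the optimised saddle point. A single point at the first further level yields a barrier that comes to 9.2 kcal/mol above the separated molecules, in electronic energy at PBE0-D3(BJ)/def2-TZVP//B3LYP-D3(BJ)/def2-SVP in the gas phase. The second further level gives a barrier that comes to 16.0 kcal/mol above the separated molecules, in electronic energy at ωB97X-D/def2-TZVP//B3LYP-D3(BJ)/def2-SVP in the gas phase.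

Now the two sides of the step. The level of the geometry gives a reaction energy that comes to -40.5 kcal/mol between the separate, relaxed molecules of the two sides, in electronic energy at B3LYP-D3(BJ)/def2-SVP in the gas phase. The first further level yields a reaction energy that comes to -42.4 kcal/mol between the separate, relaxed molecules of the two sides, in electronic energy at PBE0-D3(BJ)/def2-TZVP//B3LYP-D3(BJ)/def2-SVP in the gas phase. The second further level returns a reaction energy that comes to -37.1 kcal/mol between the separate, relaxed molecules of the two sides, in electronic energy at ωB97X-D/def2-TZVP//B3LYP-D3(BJ)/def2-SVP in the gas phase.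

What remains is the shift of each barrier, level by level. For the first further level, with B3LYP-D3(BJ)/def2-SVP as the reference, PBE0-D3(BJ)/def2-TZVP//B3LYP-D3(BJ)/def2-SVP moves the barrier, counted from the separated molecules, by no more than 0.6 kcal/mol, in electronic energy in the gas phase: the two values count as about the same. For the second further level, with B3LYP-D3(BJ)/def2-SVP as the reference, ωB97X-D/def2-TZVP//B3LYP-D3(BJ)/def2-SVP gives a barrier, counted from the separated molecules, that is 7.4 kcal/mol higher, in electronic energy in the gas phase.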